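We put the step on the board: `[CH:8]#[N+:1][NH-:7].Cc1cccc(/[CH:9]=[N:6]/C)c1>>Cc1cccc([C@@H:9]2[NH:7][N:1]=[CH:8][N:6]2C)c1`. Two bonds have to be made, C8-N6 and N7-C9. In `[CH:8]#[N+:1][NH-:7]`, C8 is the carbon bearing a lone hydrogen, and N7 is the nitrogen with the formal negative charge at the other end of that three-atom chain. N1 sits in the middle with the formal positive charge. In `C/[N:6]=[CH:9]/c1cccc(C)c1`, N6 carries the methyl group and C9 carries the methyl-substituted benzene ring. N6-C9 drops to a single bond, and C8-N1 is drawn triple on the left and double on the right. C8 joins N6 and N7 joins C9, so a five-membered ring closes. As drawn, from left to right, this step is a 1,3-dipolar cycloaddition of a nitrile imine to an imine.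

At the saddle point, the reacting atoms C8, N1, N7, C9 and N6 form a ring of five atoms. We optimise that saddle point and the minima on both sides at B3LYP-D3(BJ)/def2-SVP, and every other level on our board is a single point on those structures. How high does the saddle point stand above the two separated molecules? What is the energy of the whole step? And how far do these numbers differ from level to level?

The level is B3LYP-D3(BJ)/def2-SVP in the gas phase and the energies are given in electronic energy, unless something else is named; a barrier is counted from the separated molecules. The calculation gives a barrier of 3.3 kcal/mol in electronic energy above the separated molecules at B3LYP-D3(BJ)/def2-SVP in the gas phase. The step as a whole comes with a reaction energy in electronic energy between the separate, relaxed molecules of the two sides at B3LYP-D3(BJ)/def2-SVP in the gas phase that comes to -55.8 kcal/mol.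

Now we leave the structures alone and turn to PBE0-D3(BJ)/def2-SVP. The saddle point then carries a barrier of 3.3 kcal/mol in electronic energy above the separated molecules at PBE0-D3(BJ)/def2-SVP//B3LYP-D3(BJ)/def2-SVP in the gas phase. For the whole step we write down a reaction energy in electronic energy between the separate, relaxed molecules of the two sides at PBE0-D3(BJ)/def2-SVP//B3LYP-D3(BJ)/def2-SVP in the gas phase that comes to -65.1 kcal/mol. Going from B3LYP-D3(BJ)/def2-SVP to PBE0-D3(BJ)/def2-SVP//B3LYP-D3(BJ)/def2-SVP, in electronic energy in the gas phase, moves the barrier, counted from the separated molecules, by 0.0 kcal/mol, which counts as about the same.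

The remaining single point on our board is ωB97X-D/def2-TZVP. Here the saddle point carries a barrier of 8.1 kcal/mol in electronic energy above the separated molecules at ωB97X-D/def2-TZVP//B3LYP-D3(BJ)/def2-SVP in the gas phase. Beside it we write a reaction energy in electronic energy between the separate, relaxed molecules of the two sides at ωB97X-D/def2-TZVP//B3LYP-D3(BJ)/def2-SVP in the gas phase that comes to -59.0 kcal/mol. Going from B3LYP-D3(BJ)/def2-SVP to ωB97X-D/def2-TZVP//B3LYP-D3(BJ)/def2-SVP, in electronic energy in the gas phase, raises the barrier, counted from the separated molecules, by 4.8 kcal/mol.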